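The forecaster saw the two drawn reactants, the drawn product, the list of bonds that change and the method to be used; it saw no energy, no distance and no bond order. The reaction is `CC(=O)[CH:2]=[N+:6]=[N-:7].FC(F)(F)[C:5]#[CH:3]>>CC(=O)[C@@H:2]1[N:6]=[N:7][C:5](C(F)(F)F)=[CH:3]1`. In naming the molecules, partner A is `CC(=O)[CH:2]=[N+:6]=[N-:7]`, which bears C2, N6 and N7, and partner B is `[CH:3]#[C:5]C(F)(F)F`, which bears C3 and C5. Read off the structures, C2 carries the acetyl group and one hydrogen, N6 is the middle atom of the diazo unit and N7 its terminal atom. In the alkyne, C5 carries the trifluoromethyl group and C3 a hydrogen. Two new bonds are needed to reach the product: C2-C3 forms and N7-C5 forms, so a ring closes that holds three carbon atoms and two nitrogen atoms. In the product C2 is a saturated carbon with four different neighbours.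

On the barrier, the forecaster reasoned that the acetyl group pulls density out of the diazo unit and that the trifluoromethyl group does the same to the alkyne. It reasoned that the two molecules would therefore be poorly matched, which should push the barrier up. The forecaster thought that alkynes nonetheless add diazo compounds readily, so the barrier was expected to stay at an intermediate height. On the geometry, the forecaster pictured C2 as the nucleophilic end of the diazo unit and C3 as the exposed, more electrophilic alkyne carbon. The carbon-carbon contact should then be the tighter of the two at the saddle point, and the contact of the terminal nitrogen with the substituted alkyne carbon was expected to stay clearly longer. With both contacts expected to be still long and the pi systems expected to be only partly given up, the forecaster judged that the transition state would lie in the middle of the path.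

The optimised saddle point has the five reacting atoms in one ring, with the acetyl carbonyl group in the s-trans arrangement relative to the C2-N6 bond, and a single imaginary frequency of 457i cm-1. Along the computed path, the path runs in one stage. For the carbon-carbon contact the optimised geometry has a C2-C3 distance of 2.19 Å at the transition state. The forecast of 2.22 Å for C2-C3 came out 0.03 Å too long, which counts as a hit. The nitrogen-carbon contact comes next, with an N7-C5 distance of 2.29 Å. On this second distance, the forecast of 2.52 Å for N7-C5 came out 0.23 Å too long. For scale, the ring once closed shows a C2-C3 distance of 1.49 Å at the product end of the path and an N7-C5 distance of 1.42 Å.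

How far the bonding has changed at this point is a matter of bond orders. As a convention, bond orders are Wiberg bond orders in the IAO basis and charges are IAO charges, at B3LYP-D3(BJ)/def2-SVP. By that count, C2-C3 has made 32% of its change in bond order at the transition state, and N7-C5 has made 23% of its change in bond order. For the pair, the two forming bonds have made 27% of their change in bond order on average. The alkyne and the diazo unit can be read the same way: the saddle point has C3-C5 with a bond order of 2.53 and N6-N7 with a bond order of 2.31. As to the place of the saddle point on the path, the blind forecast that the transition state would be central does not hold: the saddle point is early.

The energies remain. For them, the level is ωB97X-D/def2-TZVP//B3LYP-D3(BJ)/def2-SVP in the gas phase and the energies are given in electronic energy, unless something else is named; a barrier is counted from the complex of the two partners. The ring closure ends with a reaction energy in electronic energy between the minima at the two ends of the path at ωB97X-D/def2-TZVP//B3LYP-D3(BJ)/def2-SVP in the gas phase that comes to -46.8 kcal/mol. The height of the saddle point depends on the functional and the basis: on the geometries optimised at B3LYP-D3(BJ)/def2-SVP, the saddle point's and those of the minima on both sides, the barrier in electronic energy above the complex of the two partners in the gas phase comes to 17.9 kcal/mol at B3LYP-D3(BJ)/def2-SVP, 18.9 kcal/mol at M06-2X/6-31G(d), 20.6 kcal/mol at M06-2X/def2-TZVP, 16.1 kcal/mol at PBE0-D3(BJ)/def2-SVP and 20.6 kcal/mol at ωB97X-D/def2-TZVP. The blind forecast of 15.0 kcal/mol for the barrier in electronic energy above the complex of the two partners at ωB97X-D/def2-TZVP//B3LYP-D3(BJ)/def2-SVP in the gas phase came out 5.6 kcal/mol too low.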